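Student: What exactly comes apart in this step, and what does each side of it hold?

Tutor: Read the groups around the reacting atoms straight off the drawing: `CC(=O)OC[C:9]1=[C:7](C#N)[C@@H:1]2O[C@H:3]1[CH:2]=[CH:8]2>>CC(=O)OC[C:9]#[C:7]C#N.o1[cH:1][cH:8][cH:2][cH:3]1`.

As drawn, from left to right, this step is a retro-Diels-Alder loss of an alkyne from a 7-oxanorbornadiene to a furan.

C7 carries the cyano group and C9 carries a methylene group bearing the acetate ester; these two carbons share a double bond in the reactant. C1 and C3 are the bridgehead carbons, each with one hydrogen, and a single oxygen atom spans them. The reactant is one bicyclic molecule: a six-membered carbon ring made of C1, C7, C9, C3, C2 and C8, with that oxygen as its bridge, and C8 and C2 share the other double bond. On the product side stand two separate molecules. One is the open-chain alkyne that holds C7 and C9 with their substituents. The other is furan, whose five-membered ring consists of the bridging oxygen and C1, C8, C2 and C3. Two bonds break: C1-C7 and C3-C9. No bond forms between atoms that were apart in the reactant. C9-C7 rises to a triple bond. C1-C8 and C2-C3 each rise to a double bond, and C8-C2 drops to a single bond.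

In this class one molecule becomes two; both reaction energies are taken between the separate, relaxed molecules of the two sides, the reactant side's energy being taken off the product side's; geometries, harmonic frequencies and energies are all computed at B3LYP-D3(BJ)/def2-SVP in the gas phase.

The electronic reaction energy of this step, 17.2 kcal/mol, becomes 14.0 kcal/mol with zero-point energy: the correction amounts to -3.2 kcal/mol.

Zero-point energy is what vibrations hold even at absolute zero; two molecules made from one have fewer vibrations together than the one had.

Class aside, over 8,144 computed steps in which one molecule becomes two, none larger than 24 non-hydrogen atoms, the correction has a median of -3.8 kcal/mol, and four in five lie between -5.0 kcal/mol and -2.4 kcal/mol; where no class is known, take 3.8 kcal/mol off the electronic reaction energy and keep a margin of 1.4 kcal/mol.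

Set apart as this class, 242 counted steps show a median correction of -3.8 kcal/mol, with -4.4 kcal/mol to -3.0 kcal/mol for four in five; this step lies inside that range.

To estimate the reaction energy with zero-point energy of a further step of this class, take 3.8 kcal/mol off its electronic reaction energy and allow 0.8 kcal/mol, as far as that range reaches from the median; both margins are on the correction between the two kinds of energy, neither on the level's own error.

Here the rule by the count of molecules yields 13.4 kcal/mol and the calculation 14.0 kcal/mol: a gap of 0.6 kcal/mol, inside that rule's margin of 1.4 kcal/mol.

By the class's rule the estimate is 17.2 kcal/mol less 3.8 kcal/mol, or 13.4 kcal/mol: a gap of 0.6 kcal/mol to the computed 14.0 kcal/mol, inside that rule's margin of 0.8 kcal/mol; on this step neither rule is the closer.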